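The ethyl member: `O=c1o[cH:4][cH:6][cH:5][cH:7]1.CC[C:9](C=O)=[CH2:1]>>CC[C@:9]1(C=O)[C@@H:4]2OC(=O)[C@@H:7]([CH:5]=[CH:6]2)[CH2:1]1`. The fluoro member: `O=c1o[cH:4][cH:6][cH:5][cH:7]1.O=C[C:9](F)=[CH2:1]>>O=C[C@@:9]1(F)[C@@H:4]2OC(=O)[C@@H:7]([CH:5]=[CH:6]2)[CH2:1]1`. One class holds both reactions shown: taken from left to right as drawn, either one is a Diels-Alder reaction of a 2-pyrone with an alkene.

A fluorine atom on C9 in the fluoro member stands where the ethyl member has an ethyl group, and that is the one difference between the two drawings. On the left-hand side of each reaction stand two separate molecules. The first is the pyrone, a cyclic ester whose ring oxygen is bonded to C4 and to the carbonyl carbon, and that carbonyl carbon is bonded to C7. The other is an alkene with a methylene end, and its second alkene carbon carries an aldehyde group and the varied group. In the labels, this alkene is C1-C9, with C1 as the methylene end. On the right-hand side stands one bridged bicyclic molecule. Two bonds form, C7-C1 and C4-C9. The double bonds C7-C5, C6-C4 and C1-C9 of the left-hand side are gone: each drops to a single bond. C5-C6 rises to a double bond. The ethyl group and the fluorine atom sit directly on C9, an atom whose bonds change: on the left-hand side it is an alkene carbon, and on the right-hand side a ring carbon bonded to C1 and C4.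

Both reaction energies are defined alike: the difference between the separate, relaxed molecules of the two sides, with the left-hand side subtracted; only the kind of energy changes; level and medium stay B3LYP-D3(BJ)/def2-SVP and the gas phase; two reaction energies within 1.0 kcal/mol of each other are too close to call; otherwise the more negative one is named as the lower; reactants and products keep the structures optimised at B3LYP-D3(BJ)/def2-SVP, where their harmonic frequencies are computed as well; free energy is meant at 298.15 K, with each molecule as an ideal gas at 1 atm; two molecules end as one in both reactions: translation and rotation are given up for vibration, a loss of entropy that the free energy counts and the electronic energy does not. Taken in electronic energy, the reaction energy is -20.6 kcal/mol in the ethyl member's case and -22.6 kcal/mol in the fluoro member's; the fluoro member's reaction energy is the lower of the two, by 2.0 kcal/mol. The ethyl member's reaction energy in free energy amounts to -2.4 kcal/mol, the fluoro member's to -4.8 kcal/mol: a difference of 2.4 kcal/mol, and the fluoro member lies lower. The difference, the fluoro member's reaction energy less the ethyl member's, is itself a reaction energy: that of a formal exchange, the fluoro member's reaction run forwards and the ethyl member's run backwards. On going from electronic energy to free energy the reaction energy of the ethyl member shifts by +18.2 kcal/mol, the one of the fluoro member by +17.8 kcal/mol: the difference goes from -2.0 kcal/mol to -2.4 kcal/mol, a change of 0.4 kcal/mol. For this class the count runs over 168 pairs, which draw on 123 reactions: signs aside, the median is 18.7 kcal/mol for a reaction energy's shift and 0.3 kcal/mol for a difference's change, and 0.7 kcal/mol bounds the change in eight pairs out of ten; 118 pairs can be ranked in electronic energy, and in free energy the ranking is unchanged in 105, reversed in none and lost, as too close, in 13; this pair was itself counted for the class. For a pair of the class that was not counted, take the difference in free energy to be its value in electronic energy: within 0.7 kcal/mol of that value eight times out of ten; in 105 of the 118 ranked pairs the lower member stays the same; for a single reaction energy the median shift is 18.7 kcal/mol: at least twice a difference's 0.3 kcal/mol; the 0.7 kcal/mol reflects how the differences scatter, not how accurate the harmonic treatment is. In this pair the difference changes by 0.4 kcal/mol, within the rule's 0.7 kcal/mol; the ranking is the same both times: the fluoro member lies lower in electronic energy and in free energy.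

How often such an estimate holds was counted on some computed cases of the class; for further cases it may hold less often.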